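`CC(=O)[N-:7]/[N+:9](C)=[N:2]/C(F)(F)F.C[CH:6]=[CH2:3]>>CC(=O)[N:7]1[N:9](C)[N:2](C(F)(F)F)[CH2:3][C@@H:6]1C`

`CC/[N:2]=[N+:9](\C)[N-:7]C(C)=O.C[CH:6]=[CH2:3]>>CC[N:2]1[N:9](C)[N:7](C(C)=O)[C@@H:6](C)[CH2:3]1`

Taken from left to right as drawn, the one reaction is a 1,3-dipolar cycloaddition of an azimine to an alkene and so is the other.

One group separates the two members: N2 bears a trifluoromethyl group in the trifluoromethyl member and an ethyl group in the ethyl member. The left-hand side of each reaction holds two separate molecules. One is the azimine, an open chain of three nitrogen atoms: N2 is doubly bonded to N9, N9 carries a methyl group and a formal positive charge, and N7, singly bonded to N9, carries an acetyl group and a formal negative charge. The other is the alkene, with a double bond C3-C6, a methylene end at C3 and a methyl group on C6. The right-hand side of each reaction holds one neutral molecule, a five-membered ring of N2, N9, N7, C6 and C3. This ring has two bonds that the left-hand side lacks: N2-C3 forms and N7-C6 forms. N2-N9 drops to a single bond, C3-C6 drops to a single bond, and the two formal charges are gone. The changed group sits directly on N2, an atom whose bonds change. On the left-hand side it is attached to the end of the nitrogen chain; on the right-hand side it is attached to a ring nitrogen bonded to N9 and C3.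

A difference of 1.0 kcal/mol or less is too close to call; above that, the lower reaction energy is the more negative or less positive one; what is compared throughout is the electronic reaction energy at B3LYP-D3(BJ)/def2-SVP; structures are not part of the comparison: reactants and products are the gas-phase ones in both media; a reaction energy is, for both members, the difference between the separate, relaxed molecules of the two sides, left-hand side subtracted from right-hand side. In the gas phase the reaction energy of the trifluoromethyl member is -45.9 kcal/mol and that of the ethyl member -49.8 kcal/mol; the ethyl member's reaction energy is the lower of the two, by 3.9 kcal/mol. In a conductor-like polarizable continuum model of toluene, -44.7 kcal/mol is computed as the reaction energy of the trifluoromethyl member, -47.2 kcal/mol as that of the ethyl member; the two differ by 2.5 kcal/mol, with the ethyl member the lower. The difference, the ethyl member's reaction energy less the trifluoromethyl member's, is what a formal exchange would cost or give: the ethyl member's reaction forwards together with the trifluoromethyl member's backwards. As the medium changes, the trifluoromethyl member's reaction energy shifts by +1.2 kcal/mol, the ethyl member's by +2.6 kcal/mol: the difference goes from -3.9 kcal/mol to -2.5 kcal/mol, a change of 1.4 kcal/mol. In this class, where 289 pairs of 214 reactions are counted, this change of medium shifts a reaction energy by 3.3 kcal/mol and the difference within a pair by 0.5 kcal/mol, median sizes; in eight pairs out of ten the difference changes by at most 0.9 kcal/mol; a lower member can be named in the gas phase in 224 pairs: in the conductor-like model of toluene the same member is lower in 207, the other in none, and the call is too close in 17; that count includes this pair. For a pair of the class that was not counted, the difference in the conductor-like model of toluene can be put equal to the one in the gas phase, a rule that is off by 0.9 kcal/mol or less eight times out of ten; of the 224 ranked pairs the ranking survives in 207; the 0.5 kcal/mol of a difference compares with 3.3 kcal/mol for a reaction energy on its own: at least double; what is measured is the change of medium, not the error of the continuum model. Held against that rule, this pair's difference changes by 1.4 kcal/mol, outside the rule's 0.9 kcal/mol; the ranking is the same both times: the ethyl member lies lower in the gas phase and in the conductor-like model of toluene.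

How often such an estimate holds was counted on some computed cases of the class; for further cases it may hold less often.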